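I have a step in which one amide comes apart into two molecules: which bonds change, and how far is its barrier corrected?

Begin with the groups at the reacting atoms in `C#[C:8][CH2:5][N:4](C)[C:2](C)=O>>C[N:4]=[CH2:5].C#[C:8][C:2](C)=O`: C2 is a carbonyl carbon bearing a methyl group, N4 bears a methyl group, C5 is a methylene carbon, and C8 is the inner carbon of a terminal alkyne. What changes in this step is this: a carbon-carbon bond forms, a carbon-carbon bond breaks, a carbon-nitrogen bond breaks and a carbon-nitrogen single bond becomes a double bond; the class of this step holds steps that start from one molecule, taken from two public data sets and computed anew, that share one pattern of such changes with it. Membership goes by the changing bonds and by which of them share an atom, not by what else the molecule bears; the largest member has 10 non-hydrogen atoms.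

The starting molecule `C#[C:8][CH2:5][N:4](C)[C:2](C)=O` is a tertiary amide, with N4 bonded to three carbons, and C5 links N4 to the alkyne. The reacting atoms run in a chain from C2 through N4 and C5 to C8. Two bonds of that chain are lost: N4-C2 breaks, which cuts the amide link, and C5-C8 breaks, which takes the alkyne off the methylene carbon. At the saddle point, C2, N4, C5 and C8 form a ring of four atoms. One product is the imine `[CH2:5]=[N:4]C`: C5-N4 rises to a double bond, and C5 is a methylene end on N4. The other is the alkynyl ketone `C#[C:8][C:2](C)=O`: C2-C8 forms, and C2 now bears the oxygen, a methyl group and the alkyne directly.

B3LYP-D3(BJ)/def2-SVP, gas phase, for energies, geometries and harmonic frequencies alike; in this class one molecule passes through the saddle point, and both barriers count from the minimum at the reactant end of the path. The zero-point energy is the vibrational energy left at absolute zero; the saddle point's share less the starting point's is added to the electronic barrier. This step has an electronic barrier of 86.4 kcal/mol; with zero-point energy it stands at 83.4 kcal/mol: a correction of -3.0 kcal/mol. 151 steps of the class are counted: their median correction is -3.2 kcal/mol, and four of five run from -4.2 kcal/mol to -2.4 kcal/mol; this step's correction lies inside that range. On a further step of the class take 3.2 kcal/mol off the electronic barrier and keep a margin of 1.0 kcal/mol: that held in at least four of five counted steps. Here: 86.4 kcal/mol less 3.2 kcal/mol leaves 83.2 kcal/mol, against 83.4 kcal/mol computed: 0.2 kcal/mol apart, inside the margin.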